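The bonds to be made and broken are read from the drawn reaction, `C[N+:7]([CH-:1][C:2](C1OCCO1)=[CH2:3])=[CH2:5]>>C[N:7]1[CH:1]=[C:2](C2OCCO2)[CH2:3][CH2:5]1`. The step drawn here, read from left to right, is a 1,5-electrocyclisation of a C-vinyl azomethine ylide. One new bond, C5-C3, forms, and no bond between two atoms is lost. On the left stands an open-chain ylide. Its N7 carries a positive formal charge, a methyl group, a double bond to C5 and a single bond to C1. C1 bears one hydrogen and a negative formal charge, and it is joined by a single bond to C2. C2 has a double bond to C3 and also bears a five-membered acetal ring of two oxygens and three carbons, attached through the carbon between the two oxygens. C3 and C5, the two ends of the new bond, each carry two hydrogens. On the right stands a neutral five-membered ring made up of N7, C1, C2, C3 and C5, with the formal charges gone. N7-C5 drops to a single bond, C2-C3 drops to a single bond, and C1-C2 rises to a double bond. All energies are electronic energies in the gas phase; the geometries come from B3LYP-D3(BJ)/def2-SVP and stay the same at both levels; each reaction energy is taken between the reactant and the product, each at its lowest located minimum. For this step the calculation gives a reaction energy of -39.5 kcal/mol at B3LYP-D3(BJ)/def2-SVP and of -37.2 kcal/mol at B3LYP-D3(BJ)/def2-TZVP, a shift of +2.3 kcal/mol. For this class (124 counted steps), the median shift is +2.9 kcal/mol, with eight of ten between +2.3 kcal/mol and +3.9 kcal/mol; this step, one of those counted, lies at the lower end of that span. For a further step in this class, add 2.9 kcal/mol to its reaction energy at B3LYP-D3(BJ)/def2-SVP to estimate the one at B3LYP-D3(BJ)/def2-TZVP, allowing 1.0 kcal/mol, that span's farthest reach from its median; what the margin covers is the shift's spread among the counted steps, not the error of either level. Worked on this step, -39.5 kcal/mol plus 2.9 kcal/mol makes -36.6 kcal/mol; at B3LYP-D3(BJ)/def2-TZVP the calculation gives -37.2 kcal/mol; the difference, 0.6 kcal/mol, is inside the margin.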